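Bonds to make and break in this step, drawn with labels: `C[Si](C)(C)C[C@@H:4]1[CH:8]=[CH:1][CH2:5][O:7][C:9]1=O>>C[Si](C)(C)C/[CH:4]=[CH:8]\[CH:1]=[CH2:5].O=[C:9]=[O:7]`. C4-C9 and C5-O7 break. C4-C8, C1-C5 and O7-C9 each rise to a double bond, and C8-C1 drops to a single bond. No link appears between atoms that were apart: each bond that changes order is already there in the reactant as a single bond, apart from C8-C1, which starts as a double bond.

Now the reactant itself, `C[Si](C)(C)C[C@@H:4]1[CH:8]=[CH:1][CH2:5][O:7][C:9]1=O`. It is a six-membered lactone: going round the ring, C4, C8, C1, C5, O7, C9 and back to C4. C8 and C1 carry the one ring double bond. C5 is a methylene joined to the ring oxygen O7. C9 is the carbonyl carbon, bonded to O7 and to C4. C4 is the stereocentre, holding a hydrogen and the trimethylsilylmethyl group.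

Cut the two bonds and the ring splits into two parts. C9 leaves with O7 and the carbonyl oxygen, and those three atoms are carbon dioxide, `O=C=O`. C4, C8, C1 and C5 stay in a chain, and that chain is the diene `[CH2:5]=[CH:1]/[CH:8]=[CH:4]\C[Si](C)(C)C`. Its double bonds sit at C4-C8 and C1-C5, with C8-C1 the single bond between them. C4 stops being a stereocentre, and C5 ends up as the methylene end of the diene. As drawn, the C4-C8 double bond is cis, with the trimethylsilylmethyl group and the vinyl group on the same side.

The bookkeeping takes three arrows round the ring: the C4-C9 pair goes into C4-C8, the C8-C1 double-bond pair into C1-C5, and the C5-O7 pair into O7-C9. How high is the saddle point for this?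

No structure was relaxed in a solvent: each number there rests on single points at the gas-phase geometries and is set against the gas phase; energies are electronic, at B3LYP-D3(BJ)/def2-SVP, the barrier counted from the minimum at the reactant end of the path; 0.5 kcal/mol or less counts as about the same. For the loss of carbon dioxide from the lactone, the calculation gives a barrier of 42.4 kcal/mol in the gas phase. The carbonyl oxygen on C9 stays bonded to C9 from start to finish. In the conductor-like model acetonitrile lowers the barrier by 1.9 kcal/mol and toluene lowers it by 0.9 kcal/mol. No bond at silicon is among those that change. In SMD acetonitrile lowers the barrier by 1.4 kcal/mol and toluene lowers it by 0.6 kcal/mol. For each solvent the two continuum models, the conductor-like one and SMD, give barriers within 0.5 kcal/mol of each other. The charges are IAO charges. The labelled atoms are the ring atoms as drawn, C4, C8, C1, C5, O7 and C9, and at them C4-C9 and C5-O7 break, C4-C8, C1-C5 and O7-C9 rise to double bonds, and C8-C1 drops to a single bond. At the transition state the labelled atoms bear about as much charge, signs aside, as at the reactant end of the path. In every 100 steps computed alike whose labelled atoms bear about as much charge, signs aside, at the transition state, acetonitrile in the conductor-like model lowers the barrier in 55, raises it in 12 and leaves it about the same in 33: this step belongs to the 55 with the lower barrier; in SMD acetonitrile lowers this step's barrier.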